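Which bonds have to be made and broken in `CC(=O)N[CH2:6][CH2:4][S@@:5](C)=[O:3]>>CC(=O)N[CH:6]=[CH2:4].C[S:5][OH:3]`?

H6-O3 has to form, and H6-C6 and C4-S5 have to break. The step drawn here, read from left to right, is a sulfoxide syn elimination.

Let us take the starting molecule, `CC(=O)N[CH2:6][CH2:4][S@@:5](C)=[O:3]`, part by part. At one end stands an acetyl group on nitrogen, which makes the molecule an amide, and that nitrogen keeps its own hydrogen throughout. The nitrogen also carries a chain of two carbons. C6 is the carbon bonded to the nitrogen; it bears two hydrogens, and H6 is one of them. C4 is the next carbon, a methylene group bonded to C6 and to S5. S5 is the sulfur of the sulfoxide: it bears C4, a methyl group and O3, and it is drawn as a stereocentre. O3 is bonded to S5 alone and carries no hydrogen in the reactant.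

Now to the changes. H6 leaves C6 as H6-C6 breaks, and it ends up on O3. C4-S5 breaks, and this separates the sulfur, with its methyl group and O3, from the chain. The acetyl group and the methyl group on S5 keep their bonds as drawn.

Two molecules come out of the step. New in `[CH2:4]=[CH:6]NC(C)=O` is the double bond: C6-C4 rises to a double bond, C6 now bears the nitrogen and one hydrogen, and C4 bears two hydrogens. New in `C[S:5][OH:3]` is the hydrogen on oxygen: S5-O3 drops to a single bond, S5 now bears the methyl group and O3, and O3 bears the former H6.

Counted from the reactant at its lowest located minimum: electronic energies, gas phase, geometries from B3LYP-D3(BJ)/def2-SVP throughout. This step's barrier is 27.9 kcal/mol at B3LYP-D3(BJ)/def2-SVP and 35.3 kcal/mol at B3LYP-D3(BJ)/def2-TZVP: it moves by +7.4 kcal/mol. That move has a median of +6.5 kcal/mol in its class (62 steps computed alike) and runs from +5.8 kcal/mol to +7.3 kcal/mol in eight of ten: this step lies over the upper end of that span. Add the class's median to a barrier at B3LYP-D3(BJ)/def2-SVP: in eight of ten or more of these steps the sum lay within 0.8 kcal/mol of the barrier at B3LYP-D3(BJ)/def2-TZVP; on a next step of the class allow for as much. For this step the sum is 34.4 kcal/mol and the barrier at B3LYP-D3(BJ)/def2-TZVP 35.3 kcal/mol: 0.9 kcal/mol apart, outside the allowance; taken as it is, the barrier at B3LYP-D3(BJ)/def2-SVP misses that at B3LYP-D3(BJ)/def2-TZVP by 7.4 kcal/mol; this step is one of the 62 steps counted.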